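`[BH3-:5][NH3+:7].FC(F)(F)c1ccc([C:4](C(F)(F)F)=[O:3])cc1>>[BH2:5][NH2:7].FC(F)(F)c1ccc([C@@H:4](C(F)(F)F)[OH:3])cc1`

`[BH3-:5][NH3+:7].COc1cccc([C:4](C(F)(F)F)=[O:3])c1>>[BH2:5][NH2:7].COc1cccc([C@@H:4](C(F)(F)F)[OH:3])c1`

The pair shown is made of two reactions of a single class: from left to right as drawn, a transfer of two hydrogens from an amine borane to a carbonyl group each time.

The 4-(trifluoromethyl)phenyl member and the 3-methoxyphenyl member start from the same amine borane, in which B5 carries H5 and N7 carries H7. Beside it, in each member, stands a ketone whose carbonyl carbon C4 is double-bonded to O3 and bears a trifluoromethyl group. The right-hand side of each reaction also holds two molecules. One is what remains of the amine borane, with H5 and H7 gone and B5 joined to N7. The other is an alcohol, in which C4 carries the former H5 and O3 carries the former H7. Two bonds are new on the right-hand side: H7-O3 and H5-C4. Two are gone: H7-N7 and B5-H5. C4-O3 drops to a single bond.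

The change from one member to the other lies in the aryl group on C4, an atom whose bonds change, and that group stays on C4 on both sides. In the 4-(trifluoromethyl)phenyl member, the ring has a trifluoromethyl group para to the ring carbon joined to C4. In the 3-methoxyphenyl member, the ring has a methoxy group meta to that ring carbon. Each of these ring groups sits away from the reacting atoms, with the ring between it and C4, in the ketone and in the alcohol alike.

Reactants and products keep the structures optimised at B3LYP-D3(BJ)/def2-SVP, where their harmonic frequencies are computed as well; lower means more negative or less positive, and a lower member is named only where the two differ by more than 1.0 kcal/mol; the reaction energies compared come from the single level B3LYP-D3(BJ)/def2-SVP, for the gas phase; both reaction energies are defined alike: the difference between the separate, relaxed molecules of the two sides, with the left-hand side subtracted; in the zero-point-corrected energy each molecule's electronic energy is raised by the zero-point energy of its harmonic vibrations. The reaction energies in electronic energy are -24.9 kcal/mol (the 4-(trifluoromethyl)phenyl member) and -23.2 kcal/mol (the 3-methoxyphenyl member); the 4-(trifluoromethyl)phenyl member's reaction energy is the lower of the two, by 1.7 kcal/mol. For the reaction energy in the zero-point-corrected energy the calculation returns -23.8 kcal/mol for the 4-(trifluoromethyl)phenyl member and -22.2 kcal/mol for the 3-methoxyphenyl member; the difference comes to 1.6 kcal/mol, and the lower value belongs to the 4-(trifluoromethyl)phenyl member. The difference, the 3-methoxyphenyl member's reaction energy less the 4-(trifluoromethyl)phenyl member's, is what a formal exchange would cost or give: the 3-methoxyphenyl member's reaction forwards together with the 4-(trifluoromethyl)phenyl member's backwards. The shifts from electronic energy to the zero-point-corrected energy are +1.1 kcal/mol (the 4-(trifluoromethyl)phenyl member) and +1.0 kcal/mol (the 3-methoxyphenyl member); that takes the difference from +1.7 kcal/mol to +1.6 kcal/mol: a change of 0.1 kcal/mol. For 271 pairs from 249 reactions of the class, a pair's difference changes by a median of 0.2 kcal/mol, against 1.5 kcal/mol for a reaction energy alone, both as sizes; in eight pairs out of ten the change is 0.4 kcal/mol or less; a lower member can be named in electronic energy in 198 pairs: in the zero-point-corrected energy the same member is lower in 186, the other in none, and the call is too close in 12; that count includes this pair. If the pair is a new one of this class, the difference in electronic energy serves as the estimate in the zero-point-corrected energy, to within 0.4 kcal/mol eight times out of ten; of the 198 ranked pairs the ranking survives in 186; for a single reaction energy the median shift is 1.5 kcal/mol, two times the difference's 0.2 kcal/mol or more; whether the harmonic treatment is right in itself, these counts do not say. For this pair the rule is off by 0.1 kcal/mol, a miss within the 0.4 kcal/mol that covers eight pairs in ten; and the 4-(trifluoromethyl)phenyl member keeps the lower reaction energy from electronic energy to the zero-point-corrected energy.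

How often such an estimate holds was counted on some computed cases of the class; for further cases it may hold less often.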